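A methyl group sits on each end of the carbon-nitrogen double bond in the reaction `C/[N:6]=[CH:1]/C.C#[C:8][CH2:5][NH2:4]>>[NH:4]=[CH2:5].C#[C:8][CH:1](C)[NH:6]C`: C1 carries a methyl group and one hydrogen, and N6 carries the other methyl group. Now look at the second reactant, `C#[C:8][CH2:5][NH2:4]`. There C5 is a methylene carbon between the amino nitrogen N4 and the alkyne carbon C8, whose triple bond runs out to a terminal carbon with one hydrogen. N4 carries two hydrogens, and one of them is named H4.

A class means here the same pattern of bonds that form, break or change their order, between the same elements; its members are steps of two public data sets, computed anew.

What has to change to get from the left side to the right side? You can read it off the labels. Which bonds are lost? There are two: C5-C8 breaks and N4-H4 breaks. Which bonds are new? Again there are two: C8-C1 forms and H4-N6 forms. And what happens to the two bonds that remain on your list? C5-N4 rises to a double bond, and C1-N6 drops to a single bond. Where do these changes meet? At the saddle point the reacting atoms form a ring of six atoms, running through C1, C8, C5, N4, H4 and N6.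

What do you have on the right side? One product is methanimine, `[CH2:5]=[NH:4]`, in which C5 keeps its two hydrogens and N4 bears one hydrogen. The other is the amine `C#[C:8][CH:1](C)[NH:6]C`: C1 now bears the ethynyl group along with its methyl group and hydrogen, and N6 bears the former H4 along with its methyl group.

The geometries come from B3LYP-D3(BJ)/def2-SVP; the barriers, electronic energies in the gas phase, count from the separated molecules. This step's barrier is 57.8 kcal/mol at M06-2X/def2-TZVP and 59.8 kcal/mol at ωB97M-V/def2-TZVP: it moves by +2.0 kcal/mol. Its class, 88 steps computed alike, has a median of +1.9 kcal/mol for that change, with eight of ten from +0.4 kcal/mol to +2.6 kcal/mol: this step lies inside that span. What to allow for on a next step of this class computed alike: 1.5 kcal/mol around the barrier at M06-2X/def2-TZVP with the class's median added, as in eight of ten or more of these steps. For this step the sum is 59.7 kcal/mol and the barrier at ωB97M-V/def2-TZVP 59.8 kcal/mol: 0.1 kcal/mol apart, within the allowance; without the median added the miss is 2.0 kcal/mol; this step is one of the 88 steps counted.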